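`C/[CH:4]=[CH:5]/[CH2:1][CH2:9]/[CH:6]=[CH:8]/C(N)=O>>C[C@@H:4]([CH:5]=[CH2:1])[C@@H:8](C(N)=O)[CH:6]=[CH2:9]`

`C/[CH:4]=[CH:5]/[CH2:1][CH2:9]/[CH:6]=[CH:8]/C1OCCO1>>C[C@@H:4]([CH:5]=[CH2:1])[C@@H:8](C1OCCO1)[CH:6]=[CH2:9]`

The two reactions shown share their class: either one, taken from left to right as drawn, is a Cope rearrangement.

The carbamoyl member and the 1,3-dioxolan-2-yl member share one carbon framework and one set of bond changes. On the left-hand side of each reaction stands an open chain running C4, C5, C1, C9, C6, C8, with a methyl group on C4. Double bonds join C4 to C5 and C6 to C8, and a single bond joins the methylene carbons C1 and C9. On the right-hand side stands a branched molecule with a vinyl group on C4 and another on C8. The bond C4-C8 is new on that side, and C1-C9 is lost. C5-C1 and C9-C6 each rise to a double bond, and C4-C5 and C6-C8 each drop to a single bond. C4 and C8 each carry four different groups on the right-hand side.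

The one changed group stands on C8. The carbamoyl member has a carbamoyl group there, bonded through its carbonyl carbon. The 1,3-dioxolan-2-yl member has a five-membered ring with two oxygen atoms, bonded through the ring carbon between them. On the left-hand side this group sits directly on the alkene carbon C8, an atom whose bonds change. On the right-hand side it sits on that same atom, now a saturated carbon at one end of the new bond C4-C8.

The four reaction energies are computed at B3LYP-D3(BJ)/def2-SVP for the gas phase; two reaction energies within 1.0 kcal/mol of each other are too close to call; otherwise the more negative one is named as the lower; right-hand side less left-hand side, taken between the reactant and the product, each at its lowest located minimum: that is either member's reaction energy; the same structures, optimised at B3LYP-D3(BJ)/def2-SVP, are used for both kinds of energy, and the harmonic frequencies come from that level; each free energy is that of ideal gases at 1 atm and 298.15 K.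

The carbamoyl member's reaction energy in electronic energy amounts to 4.8 kcal/mol, the 1,3-dioxolan-2-yl member's to 2.9 kcal/mol; the 1,3-dioxolan-2-yl member's reaction energy is the lower of the two, by 1.9 kcal/mol.

In free energy, 6.1 kcal/mol is computed as the reaction energy of the carbamoyl member, 4.0 kcal/mol as that of the 1,3-dioxolan-2-yl member: a difference of 2.1 kcal/mol, and the 1,3-dioxolan-2-yl member lies lower.

The difference, the 1,3-dioxolan-2-yl member's reaction energy less the carbamoyl member's, is what a formal exchange would cost or give: the 1,3-dioxolan-2-yl member's reaction forwards together with the carbamoyl member's backwards.

The step from electronic energy to free energy changes the reaction energy of the carbamoyl member by +1.3 kcal/mol and that of the 1,3-dioxolan-2-yl member by +1.1 kcal/mol; the difference was -1.9 kcal/mol and becomes -2.1 kcal/mol: a change of 0.2 kcal/mol.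

For this class the count runs over 218 pairs, which draw on 172 reactions: this change of the kind of energy shifts a reaction energy by 0.6 kcal/mol and the difference within a pair by 0.7 kcal/mol, median sizes; in eight pairs out of ten the difference changes by at most 1.1 kcal/mol; of 157 pairs with a lower member in electronic energy, that member is still the lower in free energy in 135, the other one in none, and the call is too close in 22; this pair is part of that count.

Looking ahead to the next pair of this class, no correction is applied: the difference in electronic energy is taken over in free energy, and eight times out of ten that misses by 1.1 kcal/mol or less; of the 157 ranked pairs the ranking survives in 135; for a single reaction energy the median shift, 0.6 kcal/mol, is not above the 0.7 kcal/mol by which a difference changes; the accuracy of the harmonic treatment is not what these counts test.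

In this pair the difference changes by 0.2 kcal/mol, within the rule's 1.1 kcal/mol; and the 1,3-dioxolan-2-yl member keeps the lower reaction energy from electronic energy to free energy.

How often such an estimate holds was counted on some computed cases of the class; for further cases it may hold less often.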